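`CC(=O)[C@:6](C)([CH2:8][CH:3]=[CH2:1])[CH:7]=[CH2:2]`

Look at C6 and at what sits on it in this reaction: `CC(=O)[C@:6](C)([CH2:8][CH:3]=[CH2:1])[CH:7]=[CH2:2]>>CC(=O)/[C:6](C)=[CH:7]/[CH2:2][CH2:1][CH:3]=[CH2:8]`. As drawn, from left to right, this step is a Cope rearrangement. What does C6 carry in the reactant? You count four carbon substituents: an acetyl group, a methyl group, a vinyl group and an allyl group. C6 is therefore a quaternary stereocentre with no hydrogen on it. The vinyl group is made of C7 and C2, with C2 as its methylene end. The allyl group reaches C6 through its methylene carbon C8, then runs on to C3 and to C1, its own methylene end. Read along that path and you have six carbons in a row: C1, C3, C8, C6, C7, C2. Where are the double bonds in this row? They stand at its two ends, C1-C3 on one side and C7-C2 on the other. The acetyl and methyl groups lie outside the row, both on C6, and their own bonds stay as drawn.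

Which bonds change, then? The two methylene ends meet: C1-C2 forms, a new carbon-carbon single bond. C8-C6 breaks, and that is the single bond in the middle of the row. C1-C3 drops to a single bond, and C7-C2 drops to a single bond. C3-C8 rises to a double bond, and C6-C7 rises to a double bond.

What is new in the product? It is an open chain with C1-C2 at its heart and a terminal alkene at C3-C8. C6 now bears the acetyl and methyl groups on a double bond to C7, with the acetyl group drawn trans to C2, and the ketone carbonyl stands right beside that alkene.

Electronic energies in the gas phase, barriers from the reactant at its lowest located minimum; both levels on geometries from B3LYP-D3(BJ)/def2-SVP. +2.2 kcal/mol: by so much this step's barrier moves from M06-2X/def2-TZVP, 33.4 kcal/mol, to ωB97M-V/def2-TZVP, 35.6 kcal/mol. The 506 steps of its class computed alike show +2.2 kcal/mol in the median for that change, eight of ten between +1.8 kcal/mol and +2.8 kcal/mol: this step lies inside that span. A next step of this class computed alike: its barrier at M06-2X/def2-TZVP plus the class's median, give or take 0.6 kcal/mol, is what to expect at ωB97M-V/def2-TZVP: it held in eight of ten or more of these steps. Tried on this step: 35.6 kcal/mol expected, 35.6 kcal/mol found at ωB97M-V/def2-TZVP: off by 0.0 kcal/mol, inside the allowance.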